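`C[C@:3]1(C2OCCO2)[CH2:5][C:6](=O)[O:9]1`

Take the bonds C5-C6 and C3-O9, the two that have to break, and find them in the drawing: `C[C@:3]1(C2OCCO2)[CH2:5][C:6](=O)[O:9]1>>C[C:3](C1OCCO1)=[CH2:5].O=[C:6]=[O:9]`. As drawn, from left to right, this step is a loss of carbon dioxide from a beta-lactone ([2+2] cycloreversion to an alkene). What do you have on the left? You have the beta-lactone: a four-membered ring of C3, C5, C6 and O9, in which C6 carries a carbonyl oxygen outside the ring. What sits at C3? You find a methyl group and a five-membered ring of two oxygens and three carbons, bonded to C3 through the carbon between those two oxygens. C3 is also drawn with a defined configuration. C5 is a methylene carbon, bonded to C3 and C6. And on the right? You have two separate molecules. One is carbon dioxide, in which C6 stands between O9 and the old carbonyl oxygen, and O9-C6 rises to a double bond. The other is the alkene, in which C5-C3 rises to a double bond. Is any atom pair newly bonded? None is: C5 and C3 are neighbours on both sides, and so are O9 and C6. C5 is now a terminal methylene, and C3 carries no stereo mark. The comparison is of electronic energies in the gas phase; a reaction energy is the difference between the separate, relaxed molecules of the two sides; the geometries come from B3LYP-D3(BJ)/def2-SVP and stay the same at both levels. From B3LYP-D3(BJ)/def2-SVP to ωB97M-V/def2-TZVP this step's reaction energy goes from -3.9 kcal/mol to -3.6 kcal/mol, a shift of +0.3 kcal/mol. Among the 172 steps counted for this class, the median shift is +1.2 kcal/mol and eight of ten fall between +0.3 kcal/mol and +1.7 kcal/mol; this step, one of those counted, lies at the lower end of that span. As to a further step of the class, the reaction energy at ωB97M-V/def2-TZVP is estimated as the one at B3LYP-D3(BJ)/def2-SVP plus 1.2 kcal/mol, usually to within 0.9 kcal/mol (how far the span above reaches from its median); the margin is on the shift between the two levels alone, not on how accurate either level is. This step by the rule: -3.9 kcal/mol plus 1.2 kcal/mol comes to -2.7 kcal/mol; the calculation at ωB97M-V/def2-TZVP has -3.6 kcal/mol; 0.9 kcal/mol apart, inside the margin.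

How often such an estimate holds was counted on some computed cases of the class; for further cases it may hold less often.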